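The groups on and next to the reacting atoms can be read directly from the drawing, and the discussion below is confined to computed quantities for the four members. The acetyl member is drawn as `CC(=O)[C:7](C)=[N+:4]=[N-:3].c1coc([C:8]#[CH:5])n1>>CC(=O)[C@@:7]1(C)[N:4]=[N:3][C:8](c2ncco2)=[CH:5]1`. Its diazo carbon C7 bears a methyl group and an acetyl group and is joined to N4, which in turn is joined to the terminal nitrogen N3. The alkyne `[CH:5]#[C:8]c1ncco1` has a hydrogen on C5 and an oxazole ring on C8. Two bonds form, C7-C5 and N3-C8, and the atoms C7, N4, N3, C8 and C5 close into a five-membered ring. In the product `CC(=O)[C@:7]1(C)[CH:5]=[C:8](c2ncco2)[N:3]=[N:4]1`, C7 is a ring carbon that keeps both of its substituents, C5 keeps its hydrogen and C8 keeps the oxazole ring.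

The four members differ in one place, the second group on C7: `CC(=O)[C:7](C)=[N+:4]=[N-:3]`, `COC(=O)[C:7](C)=[N+:4]=[N-:3]`, `CC[C:7](C)=[N+:4]=[N-:3]` and `C[C:7](=[N+:4]=[N-:3])c1ccccc1`. N3 and the whole alkyne are drawn alike throughout. The varied group stands directly on a reacting atom. The acetyl and methoxycarbonyl groups both attach to C7 through a carbonyl carbon. On the other side of that carbonyl, one has a methyl group and the other a methoxy oxygen. The ethyl group attaches through a saturated methylene carbon, and the phenyl group through a carbon of its benzene ring.

From the structures alone, the alkyne would be somewhat electron-deficient. The forecaster reasoned that the barrier should drop as the diazo carbon became more electron-rich. Two plain alkyl groups on C7 should push density into the diazo unit, and that should give the ethyl member the lowest barrier. The forecaster expected the phenyl ring to delocalise and stabilise the diazo unit. It judged that the phenyl member would be slower than the ethyl member but faster than the two carbonyl members. Both carbonyl groups were expected to withdraw density from C7 and make the cycloaddition sluggish. The forecaster argued that the ketone would be the stronger acceptor since the ester oxygen would donate back into its carbonyl. That should give the acetyl member the highest barrier, with the methoxycarbonyl member just below it.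

The setting, unless another is named: electronic energy, ωB97M-V/def2-TZVP//B3LYP-D3(BJ)/def2-SVP, the gas phase, with a barrier measured from the separated molecules.

Now the barriers. The blind forecast that the barriers would rise in the order the ethyl member, the phenyl member, the methoxycarbonyl member and the acetyl member holds as far as the calculation tells them apart: in rising order of the barrier in electronic energy above the separated molecules at ωB97M-V/def2-TZVP//B3LYP-D3(BJ)/def2-SVP in the gas phase: the ethyl member, 8.5 kcal/mol; the phenyl member, 12.2 kcal/mol; the acetyl member, 14.4 kcal/mol, and the methoxycarbonyl member, 15.2 kcal/mol, about the same. The calculation gives a range of 6.7 kcal/mol between the lowest and the highest value of the barrier in electronic energy above the separated molecules at ωB97M-V/def2-TZVP//B3LYP-D3(BJ)/def2-SVP in the gas phase in the series.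

The energy of the whole reaction is the next quantity to set beside these barriers. In rising order of the reaction energy in electronic energy between the separate, relaxed molecules of the two sides at ωB97M-V/def2-TZVP//B3LYP-D3(BJ)/def2-SVP in the gas phase: the ethyl member, -63.3 kcal/mol; the phenyl member, -56.0 kcal/mol; the acetyl member, -52.3 kcal/mol, and the methoxycarbonyl member, -51.6 kcal/mol, about the same. Does the reaction energy go along with the barrier here?

Among the four members, in every pair that differs in both, the lower barrier in electronic energy above the separated molecules at ωB97M-V/def2-TZVP//B3LYP-D3(BJ)/def2-SVP in the gas phase goes with the lower reaction energy between the separate, relaxed molecules of the two sides.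

The transition states come next. Charges are IAO charges and bond orders are Wiberg bond orders in the IAO basis, at B3LYP-D3(BJ)/def2-SVP. The transition state is early in all four members. In every member the reacting atoms form a ring of five atoms at the transition state. For the acetyl and methoxycarbonyl members the calculation finds an s-trans shape: the carbonyl group on C7 has its oxygen on the side of its bond to C7 away from the double bond C7-N4.

The optimised structures have a C7-C5 distance of 2.16 Å at the transition state of the acetyl member and a C7-C5 distance of 2.16 Å at the transition state of the methoxycarbonyl member. For the remaining two members they have a C7-C5 distance of 2.16 Å at the transition state of the phenyl member and a C7-C5 distance of 2.17 Å at the transition state of the ethyl member. The other new bond, N3-C8, is the next distance to examine. In rising order of the length of N3-C8 at the transition state: the acetyl member, 2.35 Å, and the methoxycarbonyl member, 2.36 Å, about the same; the phenyl member, 2.40 Å; the ethyl member, 2.53 Å. C7-C5 is further along than N3-C8 at the transition state of the ethyl member. Does the N3-C8 distance go along with the barrier?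

Among the four members, in every pair that differs in both, the lower barrier in electronic energy above the separated molecules at ωB97M-V/def2-TZVP//B3LYP-D3(BJ)/def2-SVP in the gas phase goes with the longer N3-C8 distance at the transition state.

Now the charge on C7, the atom that bears the varied group. In rising order of the charge on C7 at the transition state: the acetyl member, 0.00 e, and the methoxycarbonyl member, 0.00 e, about the same; the ethyl member, 0.04 e, and the phenyl member, 0.05 e, about the same. Does this charge go along with the barrier?

Among the four members, in every pair that differs in both, the lower barrier in electronic energy above the separated molecules at ωB97M-V/def2-TZVP//B3LYP-D3(BJ)/def2-SVP in the gas phase goes with the more positive charge on C7 at the transition state; in one further pair the barrier differs though that charge does not.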